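The reactant is an open chain: a carbon that carries a vinyl group and an amino group, joined to a methyl-bearing alkene whose other end holds a second amino group. The whole step is `C=[CH:1][CH:9](N)/[C:3](C)=[CH:7]\[NH2:4]>>[H]/[N:4]=[CH:7]/[C:3](C)=[CH:9]/N.C=[CH2:1]`. The products are ethene and a chain with an imine end and an enamine end. C1-H4 forms, while N4-H4 and C9-C1 break, and the reacting atoms form a ring of six atoms at the transition state. In the calculation, at the product end of the path the product molecules lie side by side in one complex.

The Wiberg bond orders (IAO basis, at B3LYP-D3(BJ)/def2-SVP) of the bonds that change, each at the reactant end of the path, at the transition state and at the product end: C1-H4 0.01, 0.37, 0.93; N4-H4 0.91, 0.54, 0.02; C9-C1 0.99, 0.33, 0.00; C7-N4 1.14, 1.41, 1.84; C7-C3 1.77, 1.44, 1.12; C3-C9 0.99, 1.28, 1.61. C9-C1 is the single bond that holds the vinyl group on the amino-bearing carbon, and C1-H4 is the new bond from that vinyl carbon to the hydrogen of the enamine nitrogen; at the transition state C9-C1, which breaks, has gone through 66% of its change in bond order, the most among the bonds that form or break, and C1-H4, which forms, through 40%, the least. Over the bonds that form or break (C1-H4, N4-H4 and C9-C1), and not over those that only change their order, the synchronicity at the transition state comes to 0.83; at 1 all of them would have gone through the same share of their change in bond order. In the mode that belongs to the single imaginary frequency of 1271i cm-1 at the transition state, C1-H4 has the largest share of the stretching of the three forming and breaking bonds: 55%.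

Atom by atom, the IAO charge, at B3LYP-D3(BJ)/def2-SVP, in e at the reactant end of the path, the transition state, the product end: H4 0.25, 0.21, 0.16; N4 -0.49, -0.45, -0.48; C7 -0.05, 0.00, 0.05; C3 -0.07, -0.10, -0.12; C9 -0.01, 0.05, 0.02; C1 -0.15, -0.33, -0.28. C1 is the inner carbon of the vinyl group, bonded to C9 in the reactant and to the former H4 in ethene; on the way to the transition state C1 has become more negative by 0.18 e: the largest such shift among the named atoms. Reactant end of the path, transition state, product end: in that order, the sum of the Wiberg orders of the changing bonds that end at one atom: C1 (C1-H4 and C9-C1): 1.00, 0.70, 0.93, the transition state's the lowest of the three. For the departure of ethene from this chain the calculation gives a barrier of 53.3 kcal/mol in electronic energy above the minimum at the reactant end of the path at ωB97M-V/def2-TZVP//B3LYP-D3(BJ)/def2-SVP in the gas phase.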